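A trimethylsilyl group, an enol oxygen, a ketone and a pyridine ring are the parts to read in the reaction as drawn: `C[Si:6](C)(C)[O:4]/[CH:7]=[CH:5]\[C:2](c1ccncc1)=[O:9]>>C[Si:6](C)(C)[O:9]/[C:2](c1ccncc1)=[CH:5]\[CH:7]=[O:4]`.

The step drawn here, read from left to right, is a 1,5-shift of a silyl group between the two oxygens of a silyl enol ether of a 1,3-dicarbonyl compound.

What sits at the silicon? Si6 carries three methyl groups, and in the reactant its remaining bond is to O4. The methyl groups stay on Si6 throughout the step.

What sits at the two oxygens? O4 stands on C7, an alkene carbon that bears one hydrogen. O9 is the ketone oxygen, doubly bonded to C2.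

What links the oxygens? A chain of three carbons, C7, C5 and C2, joins them. C5 bears one hydrogen and is doubly bonded to C7, and this double bond is drawn with O4 and C2 on the same side. C2 also bears the pyridine ring, a six-membered ring with one nitrogen, attached through the ring carbon opposite that nitrogen. None of the ring's bonds changes.

Which bonds change at silicon? The O9-Si6 bond forms and the O4-Si6 bond breaks, in the same step.

Which bonds change along the chain? C7-O4 rises to a double bond and C5-C7 drops to a single bond. C2-C5 rises to a double bond and O9-C2 drops to a single bond.

What is new in the product? C7 is now an aldehyde carbon, still bearing its hydrogen. C2 now bears the silylated oxygen O9 and the pyridine ring, and the new double bond is drawn with O9 and C7 on the same side.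

Gas phase, electronic energies, barriers from the reactant at its lowest located minimum; the geometries come from B3LYP-D3(BJ)/def2-SVP. The barrier of this step: 11.1 kcal/mol at B3LYP-D3(BJ)/def2-SVP; 12.0 kcal/mol at B3LYP-D3(BJ)/def2-TZVP; the move, +0.9 kcal/mol. Among the 96 steps of its class computed alike the median move is +0.7 kcal/mol; between +0.2 kcal/mol and +1.4 kcal/mol lie eight of ten: this step lies inside that span. The barrier at B3LYP-D3(BJ)/def2-SVP with the class's median added came within 0.7 kcal/mol of the barrier at B3LYP-D3(BJ)/def2-TZVP in eight of ten or more of these steps: allow for as much on a next step of the class. For this step the sum is 11.8 kcal/mol and the barrier at B3LYP-D3(BJ)/def2-TZVP 12.0 kcal/mol: 0.2 kcal/mol apart, within the allowance; without the median added the miss is 0.9 kcal/mol; this step is itself among the 96 steps counted.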